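In `C[N-:5][N+:7]#[C:4]c1ccc([N+](=O)[O-])cc1` a methyl group sits on N5, which carries the formal negative charge, and N7 next to it carries the formal positive charge. At the other end of the chain of N5, N7 and C4, the carbon C4 bears a phenyl ring with a nitro group in the para position. In `C[C:9]#[C:3]C(F)F` a triple bond joins C9, which bears a methyl group, to C3, which bears a difluoromethyl group. The whole change is drawn as `C[N-:5][N+:7]#[C:4]c1ccc([N+](=O)[O-])cc1.C[C:9]#[C:3]C(F)F>>C[n:5]1[n:7][c:4](-c2ccc([N+](=O)[O-])cc2)[c:9](C)[c:3]1C(F)F`. As drawn, from left to right, this step is a 1,3-dipolar cycloaddition of a nitrile imine to an alkyne.

Two bonds form, C4-C9 and N5-C3. The two ends of the alkyne carry different groups, so the pairing of the ends is a feature of the drawing: N5 meets C3, the carbon with the difluoromethyl group, and C4 meets C9, the carbon with the methyl group. The product `C[c:9]1[c:4](-c2ccc([N+](=O)[O-])cc2)[n:7][n:5](C)[c:3]1C(F)F` contains a five-membered ring with two adjacent nitrogen atoms. Around that ring N5 keeps its methyl group, C4 its nitrophenyl group, C9 its methyl group and C3 its difluoromethyl group, while N7 carries no substituent. Both C4-N7 and C9-C3, drawn as triple bonds in the reactants, lie inside that ring in the product. The formal charges on N5 and N7 are absent from the drawn ring.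

The structures as drawn leave the energies open. For those energies, the level here is B3LYP-D3(BJ)/def2-SVP in the gas phase and the kind of energy electronic energy, save where another is named; a barrier is measured from the complex of the two partners. On the bonds, the bond orders are of Wiberg's kind, in the IAO basis and the charges are IAO charges.

Where along the path does the transition state lie? The transition state is reached at 23% of the stretch of the path in which the bonds change. The atoms to look at there are C4 and C9, and N5 and C3: at 23% of the stretch of the path in which the bonds change the electronic energy at B3LYP-D3(BJ)/def2-SVP in the gas phase is 13.8 kcal/mol above the complex of the two partners, with C4-C9 at 2.33 Å (bond order 0.22), N5-C3 at 2.38 Å (0.19). How high is the barrier to this point? The calculation gives a 13.8 kcal/mol barrier at B3LYP-D3(BJ)/def2-SVP in the gas phase, in electronic energy, above the complex of the two partners. Beside it stands a 13.4 kcal/mol barrier at ωB97M-V/def2-TZVP//B3LYP-D3(BJ)/def2-SVP in the gas phase, in electronic energy, above the complex of the two partners.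

How far have the two forming bonds come on their way at the transition state? Early or late is judged here by the bond orders: on average the two forming bonds have come 16% of their way at the transition state (early under 40%, late over 60%), which makes it early; the place on the way, in per cent of the stretch, is a second measure. Along the path the bonds change in one stage.

Then attention goes back to C4-C9 and N5-C3: at 98% of the stretch of the path in which the bonds change the electronic energy at B3LYP-D3(BJ)/def2-SVP in the gas phase is 69.1 kcal/mol below the complex of the two partners, with C4-C9 at 1.47 Å (bond order 1.22), N5-C3 at 1.46 Å (1.15). The point at 98% of that stretch is not the path's end: its energy stands 30.5 kcal/mol above the minimum at the product end of the path. The step as a whole carries a reaction energy of -99.6 kcal/mol at B3LYP-D3(BJ)/def2-SVP in the gas phase, in electronic energy, between the minima at the two ends of the path.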